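`CO[c:4]1o[cH:6][cH:8][cH:2]1.CO/[CH:7]=[CH:1]/C#N`

The furan ring of the first partner carries a single group, on C4, and that group is the one change: a methoxy group in `CO[c:4]1[cH:2][cH:8][cH:6]o1`, a methylthio group in `CS[c:4]1[cH:2][cH:8][cH:6]o1`. The other partner is the same in both reactions, `CO/[CH:7]=[CH:1]/C#N`, with a cyano group on C1 and a methoxy group on C7. The varied group therefore stands directly on a reacting atom. C4-C1 forms between the group-bearing furan carbon and the cyano-bearing carbon, and C6-C7 forms on the other side of the ring oxygen. C2-C8 rises to a double bond and C1-C7 drops to a single bond, and the ring oxygen ends up as a bridge between C4 and C6.

From the structures one would look to the lone pair on the group. The forecaster expected the sulfur lone pair to lie higher than that of oxygen and to lift the highest occupied level of the furan further. Sulfur should also polarize readily toward the partial charge developing at C4 as C4-C1 forms. The forecaster concluded that the methylthio furan would have the lower barrier, and it guessed the size of the gap.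

Barriers are counted from the separated molecules; unless something else is named they are given in electronic energy, in the gas phase, at ωB97M-V/def2-TZVP//B3LYP-D3(BJ)/def2-SVP. The blind forecast that the methylthio member would have the lower barrier does not hold: the barrier in electronic energy above the separated molecules at ωB97M-V/def2-TZVP//B3LYP-D3(BJ)/def2-SVP in the gas phase for the methoxy member, 22.3 kcal/mol, is lower than that for the methylthio member, 25.9 kcal/mol. On the size of the gap, the blind forecast of 1.5 kcal/mol for the gap by which the methylthio member would lie below the other, both barriers taken in electronic energy above the separated molecules at ωB97M-V/def2-TZVP//B3LYP-D3(BJ)/def2-SVP in the gas phase, came out 5.1 kcal/mol too large. Between the two members, the barrier in electronic energy above the separated molecules at ωB97M-V/def2-TZVP//B3LYP-D3(BJ)/def2-SVP in the gas phase of the methylthio member lies 3.6 kcal/mol above that of the methoxy member.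

The transition states come next, each with a ring of six reacting atoms. The bond orders are of Wiberg's kind, in the IAO basis and the charges are IAO charges, at B3LYP-D3(BJ)/def2-SVP. The varied group stands on C4. The first bond to ask about is the one that starts there. C4-C1 at the transition state of the methylthio member, 2.51 Å, is shorter than that bond at the transition state of the methoxy member, 2.56 Å. At the other new bond, the two members are about the same in the C6-C7 distance, the charge on C6 and the charge on C7, all at the transition state. Within the methoxy member, C4-C1 at the transition state of the methoxy member, 2.56 Å, is longer than C6-C7, 1.76 Å, and C6-C7 is further along than C4-C1 at the transition state of the methoxy member. In the methylthio member, C6-C7 at the transition state of the methylthio member, 1.74 Å, is shorter than C4-C1, 2.51 Å, and at the transition state of the methylthio member, C6-C7 is further along than C4-C1. On the path as a whole, the transition state is central in both members.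

Turning to the atoms of the first bond, the charge on C4 at the transition state of the methoxy member, 0.45 e, is more positive than that at the transition state of the methylthio member, 0.11 e. At its partner atom, the charge on C1 at the transition state of the methoxy member, -0.35 e, is more negative than that at the transition state of the methylthio member, -0.32 e. The step ends at the bridged products, `CO[C@@H]1[C@@H]2C=C[C@@](OC)(O2)[C@H]1C#N` and `CO[C@@H]1[C@@H]2C=C[C@@](SC)(O2)[C@H]1C#N`. For these two ends of the path, the reaction energy in electronic energy between the separate, relaxed molecules of the two sides at ωB97M-V/def2-TZVP//B3LYP-D3(BJ)/def2-SVP in the gas phase for the methylthio member, -7.6 kcal/mol, is higher than that for the methoxy member, -11.1 kcal/mol. A final comparison concerns the barriers at the geometry's own level: the barrier in electronic energy above the separated molecules at B3LYP-D3(BJ)/def2-SVP in the gas phase for the methoxy member, 17.9 kcal/mol, is lower than that for the methylthio member, 20.7 kcal/mol.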